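Start with the groups on and next to the reacting atoms, as drawn: `C[O:6][CH:8](O)[CH:2]1C[O:7]1>>C[O:6][CH:2]1C[O:7][CH:8]1O`. Two carbon-oxygen bonds form and two carbon-oxygen bonds break: this pattern the step shares with the other members of its class, steps that start from one molecule, all from two public data sets, all recomputed alike. Of a structure only the changing bonds, and which of them have an atom in common, decide on membership; 9 non-hydrogen atoms is the largest member's size. The reactant has a three-membered epoxide ring made of C2, a methylene carbon and O7, and an open-chain carbon, C8, is attached to C2. Apart from its bond to C2, C8 carries three things: a methoxy group through O6, a hydroxyl group and one hydrogen. Apart from its two ring bonds and C8, C2 carries one hydrogen. O7 has no group of its own: its two bonds are both ring bonds, one to C2 and one to the methylene carbon. O6 has the methyl group as its other neighbour. Of the four reacting atoms, then, C8 and C2 are neighbours in the reactant, and O6 and O7 each stand on one of them. C8-O6 breaks, taking the methoxy group off C8, and C2-O7 breaks, opening the epoxide ring. C8-O7 forms and C2-O6 forms. At the saddle point the reacting atoms C2, O6, C8 and O7 form a ring of four atoms. The product has a new four-membered oxetane ring of C2, the methylene carbon, O7 and C8, with the methoxy group now on C2 and the hydroxyl group on C8 next to the ring oxygen O7. Geometries from B3LYP-D3(BJ)/def2-SVP; on them electronic energies in the gas phase, barriers from the minimum at the reactant end of the path. The barrier of this step: 82.0 kcal/mol at M06-2X/def2-TZVP; 75.6 kcal/mol at ωB97M-V/def2-TZVP; the move, -6.4 kcal/mol. Its class, 127 steps computed alike, has a median of -5.4 kcal/mol for that change, with eight of ten from -6.3 kcal/mol to -3.8 kcal/mol: this step lies under the lower end of that span. What carries over to a next step computed alike is the barrier at M06-2X/def2-TZVP plus the class's median, with an allowance of 1.6 kcal/mol, as an estimate of the barrier at ωB97M-V/def2-TZVP: eight of ten or more of the counted steps lay inside. If nothing is added, this step's barrier at M06-2X/def2-TZVP is 6.4 kcal/mol off the one at ωB97M-V/def2-TZVP; once the median is added the distance is 1.0 kcal/mol (the sum: 76.6 kcal/mol): within the allowance; that allowance is the span's longer side from the median: a step can lie beyond the end nearer the median and within the allowance. This step is itself among the 127 steps counted.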